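The reactant `C[C:5](=[O:7])[O:3][C:9](C)=[C:1](C)C` is an acetate ester of an enol. Its acetyl carbon C5 carries a methyl group, the carbonyl oxygen O7 and the ester oxygen O3. O3 in turn sits on C9, which bears one methyl group and is doubly bonded to C1, and C1 bears two methyl groups. Every reacting carbon is thus substituted by carbon or oxygen only.

Two channels are drawn from this one structure. In channel 2, `C[C:5](=O)[O:3][C:9](C)=[C:1](C)C>>C[C:5](=O)[C:1](C)(C)[C:9](C)=[O:3]`, C5-C1 forms and C5-O3 breaks, while C9-O3 rises to a double bond and C9-C1 drops to a single bond; the product `CC(=O)C(C)(C)C(C)=O` is an open chain with two ketone groups on either side of a quaternary carbon. In channel 1, `C[C:5](O[C:9](C)=[C:1](C)C)=[O:7]>>C[C:5]12O[C:9]1(C)[C:1](C)(C)[O:7]2`, C5-C9 forms and C1-O7 forms, while C9-C1 drops to a single bond and C5-O7 drops to a single bond; the product `CC1(C)OC2(C)OC12C` holds a three-membered ring fused to a four-membered ring. In both channels the reacting atoms make up a ring of four atoms at the saddle point.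

The forecaster reasoned that the fused small rings of the channel 1 product would make that side very costly. It reasoned that a four-centre addition of a carbonyl group to an alkene would be disfavoured by its orbitals, so that the saddle point should lie very high. The forecaster judged that the open-chain diketone should be a stable arrangement, and it expected this to pull down the barrier of the acyl shift. The forecaster expected that channel 2 would have the markedly lower barrier.

The geometries come next. For the acyl shift the calculation gives lengths of 2.10 Å for C5-C1 and 1.74 Å for C5-O3 at the transition state of channel 2. For the ring closure it gives lengths of 1.57 Å for C5-C9 and 2.24 Å for C1-O7 at the transition state of channel 1. A word on definitions is needed for what follows: bond orders are Wiberg bond orders in the IAO basis, at B3LYP-D3(BJ)/def2-SVP on the data set's geometries. In the acyl shift, on average the two forming and breaking bonds stand at 46% of their change in bond order at the transition state of channel 2. In the ring closure, on average the two forming bonds stand at 52% of their change in bond order at the transition state of channel 1, and C5-C9 is further along than C1-O7 at the transition state of channel 1. On the position of the two saddle points: the transition state is central in both channels. On how evenly the bonds change: the synchronicity at the transition state of channel 2, 0.87, is larger than that at the transition state of channel 1, 0.57.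

For the energies, the level is B3LYP-D3/TZVP in the gas phase and the energies are given in electronic energy, unless something else is named; a barrier is counted from the reactant as the data set optimised it on its own. The energies are the RGD1 data set's own, at B3LYP-D3/TZVP; the set assigned each saddle point to its reaction with a trained classifier and reports no path followed from any of them at a DFT level; bond orders and charges are ours, at B3LYP-D3(BJ)/def2-SVP on the data set's geometries. On the two product sides the calculation finds that the reaction energy in electronic energy at B3LYP-D3/TZVP in the gas phase (between the molecules of the two sides, each as the data set optimised it on its own) on channel 1, 41.2 kcal/mol, is higher than that on channel 2, -2.3 kcal/mol. On which barrier lies below the other: the blind forecast that channel 2 would have the lower barrier holds: the barrier in electronic energy at B3LYP-D3/TZVP in the gas phase (above the reactant as the data set optimised it on its own) on channel 1, 77.2 kcal/mol, is higher than that on channel 2, 47.1 kcal/mol. By the calculation, the barrier in electronic energy at B3LYP-D3/TZVP in the gas phase (above the reactant as the data set optimised it on its own) of channel 2 lies 30.1 kcal/mol below that of channel 1. On the size of that gap: the blind forecast of 20.0 kcal/mol for the gap by which channel 2 would lie below the other, both barriers taken in electronic energy at B3LYP-D3/TZVP in the gas phase (above the reactant as the data set optimised it on its own), came out 10.1 kcal/mol too small. Within these limits, channel 2 is favoured over channel 1, of the channels that the data set holds from this reactant.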